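At the reactant end of the path there are two molecules, every bond as drawn on the left of this scheme: `COc1ccc([C:1](=[O:7])[CH:5]=[C:8]=[O:6])cc1.C[C:3]#[CH:9]>>COc1ccc(-[c:1]2[o:7][c:3](C)[cH:9][c:8](=[O:6])[cH:5]2)cc1`. As drawn, from left to right, this step is a [4+2] cycloaddition of an alpha-oxoketene with an alkyne to a 4H-pyran-4-one. Only the drawing is taken on trust here, so the drawing comes first.

On the left, C1 carries the methoxyphenyl ring, holds O7 as a carbonyl oxygen and is joined to C5; C5 is double-bonded to C8, and C8 is double-bonded to O6. In the alkyne, C3 carries the methyl group and is triple-bonded to C9, the carbon with the terminal hydrogen. On the right, two bonds form, O7-C3 and C8-C9. The product as drawn holds a six-membered ring with one oxygen in it. O6 stays outside that ring, on C8. As drawn, O7-C1 drops to a single bond, C1-C5 rises to a double bond and C5-C8 drops to a single bond, while C3-C9 is triple on the left and double on the right.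

Heights and timing lie outside the drawing, and numbers need their terms stated. Unless something else is named, an energy here is an electronic energy at B3LYP-D3(BJ)/def2-SVP in the gas phase, and a barrier is counted from the complex of the two partners. Likewise, the charges are IAO charges and the bond orders are of Wiberg's kind, in the IAO basis.

Where does the transition state lie? The transition state comes at 32% of the stretch of the path in which the bonds change. How far apart are O7 and C3, and C8 and C9, at that point? At 32% of the stretch of the path in which the bonds change the electronic energy at B3LYP-D3(BJ)/def2-SVP in the gas phase is 18.2 kcal/mol above the complex of the two partners, with O7-C3 at 2.33 Å (bond order 0.12), C8-C9 at 1.99 Å (0.39). Is that early or late? Judged by how far the bond changes have come, the transition state is early. How high is the barrier? The calculation finds a barrier in electronic energy above the complex of the two partners at B3LYP-D3(BJ)/def2-SVP in the gas phase that comes to 18.2 kcal/mol. Right beside it stands a barrier in electronic energy above the complex of the two partners at ωB97M-V/def2-TZVP//B3LYP-D3(BJ)/def2-SVP in the gas phase that comes to 24.2 kcal/mol.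

Which of the two new bonds has come further at the transition state? C8-C9 is further along than O7-C3 at the transition state. And over the length of the path, do O7-C3 and C8-C9 change together or one after the other? Along the path O7-C3 lags behind C8-C9. At what point is each of them half changed? C8-C9 is half changed at 40% of the stretch of the path in which the bonds change, and O7-C3 is half changed at 63% of that stretch. The path has a single stage.

Now take O7-C3 and C8-C9 again: at 99% of the stretch of the path in which the bonds change the electronic energy at B3LYP-D3(BJ)/def2-SVP in the gas phase is 39.5 kcal/mol below the complex of the two partners, with O7-C3 at 1.48 Å (bond order 0.98), C8-C9 at 1.49 Å (1.04). At 99% of that stretch the path is not yet at its end: the energy there lies 18.1 kcal/mol above the minimum at the product end of the path. The step comes out with a -57.6 kcal/mol reaction energy in electronic energy between the minima at the two ends of the path at B3LYP-D3(BJ)/def2-SVP in the gas phase.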